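`O=[C:8]=[C:5](F)F.CC[C:2]#[C:3]C[Si](C)(C)C`

Reading the groups off the drawing: two fluorines sit on C5, an oxygen on C8, an ethyl group on C2 and a trimethylsilylmethyl group on C3: `O=[C:8]=[C:5](F)F.CC[C:2]#[C:3]C[Si](C)(C)C>>CC[C:2]1=[C:3](C[Si](C)(C)C)[C:5](F)(F)[C:8]1=O`.

The step drawn here, read from left to right, is a [2+2] cycloaddition of a ketene with an alkyne to a cyclobutenone.

The left side holds two separate molecules. One is the ketene, a two-carbon unit in which C8 is the carbon double-bonded to both C5 and its oxygen, and C5 is the fluorinated end. The other is the alkyne, with C2-C3 as its triple bond, internal, so neither end carries a hydrogen. The silicon stands one carbon away from C3, on the methylene of that group, and holds three methyl groups. The right side holds one molecule, the cyclobutenone, with a four-membered ring made of two carbons from each partner. C5-C3 and C8-C2 are the new bonds. The alkyne's two ends carry different groups, so two pairings of ends exist, and the drawing has the ketene's carbonyl carbon C8 on the ethyl-bearing end C2 and the fluorinated C5 on the silicon-side end C3. What is gone on the product side is the ketene's double bond between C5 and C8: C5-C8 drops to a single bond. C2-C3, triple on the left, is the ring's double bond on the right.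

Both reaction energies are taken between the separate, relaxed molecules of the two sides, the reactant side's energy being taken off the product side's; everything here is at B3LYP-D3(BJ)/def2-SVP in the gas phase, the geometries and harmonic frequencies too; in this class two molecules become one. This step has an electronic reaction energy of -79.3 kcal/mol; with zero-point energy it stands at -75.1 kcal/mol: a correction of +4.2 kcal/mol. Every vibration keeps some energy even at absolute zero, its zero-point energy, and the correction is the change of that energy; where two molecules join, part of their translation and rotation turns into new vibrations, which add to the product side's zero-point energy. Class aside, over 30,156 computed steps in which two molecules become one, none larger than 28 non-hydrogen atoms, the corrections centre on a median of +4.5 kcal/mol, with four in five between +3.4 kcal/mol and +5.6 kcal/mol; for a similar step of a class not counted here the rule by the count of molecules says: add 4.5 kcal/mol to its electronic reaction energy; margin 1.1 kcal/mol. That margin comes from the classes counted, most of them cycloadditions, and holds less often outside them. In this class by itself 108 steps are counted: a median correction of +3.9 kcal/mol, with four in five from +3.4 kcal/mol to +5.1 kcal/mol; this step lies inside that range. To estimate the reaction energy with zero-point energy of a further step of this class, add 3.9 kcal/mol to its electronic reaction energy and allow a margin of 1.2 kcal/mol, that range's farthest reach from its median, which covers at least four in five of the counted steps; both margins are on the correction between the two kinds of energy, neither on the level's own error. On this step, by the count of molecules alone, -79.3 kcal/mol plus 4.5 kcal/mol gives -74.8 kcal/mol, which lies 0.3 kcal/mol from the computed -75.1 kcal/mol: inside the count's margin of 1.1 kcal/mol. Worked with the class's median, -79.3 kcal/mol plus 3.9 kcal/mol comes to -75.4 kcal/mol, which lies 0.3 kcal/mol from the computed -75.1 kcal/mol, inside the class's margin of 1.2 kcal/mol; of the two rules neither lands nearer.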